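On seeing `C/C(=N\Nc1nc([C@@H]2CCC[N@@H+:8]2[C@@:2](Oc2ccccc2)(OC(C)(C)C)[O-:1])cs1)c1ccc2c(c1)CCC2.c1ccc[nH:11][c:9]1=[O:4]>>c1(N/N=C(\C)c2ccc3c(CCC3)c2)nc(cs1)[C@H]1[N:8](CCC1)[C@:2](Oc1ccccc1)([OH:1])OC(C)(C)C.c1cc[c:9]([OH:4])[n:11]c1`, the forecaster pictured the pyridone as a shuttle working across the two charges of the substrate. The substrate as drawn has N8 bearing H8 and a positive charge, while O1 on C2 bears a negative charge. C2 also carries a phenoxy group and a tert-butoxy group. In the pyridone, N11 bears H11 and O4 is double-bonded to C9. As drawn, O1-H11 and H8-O4 form, and N8-H8 and N11-H11 break. In the products, the former H11 sits on O1 and the former H8 sits on O4. The step is a proton relay via 2-pyridone that turns a zwitterionic tetrahedral adduct into the neutral form.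

The forecaster reasoned that the charge-separated substrate would be poorly stabilised in the gas phase. It expected that neutralising those charges would release far more energy than the pyridone should pay to become its hydroxy tautomer, mistaking that tautomer for the less favoured one, when in the gas phase it is slightly the more stable. The forecaster assumed that two strong contacts through hydrogen between the partners would have stretched both transferring bonds beforehand. The forecaster concluded that an early transition state should keep the barrier down. On the two breaking bonds, the forecaster reasoned that the naked alkoxide would be the strongest driving partner. It expected N11-H11 to be the more stretched of the two at the transition state. It thought that O4 should gain basicity as N11 gave up H11, so N8-H8 should be clearly stretched too. The forecaster guessed that N8-H8 would be the less stretched bond.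

Now the calculation. The neural network potential OrbMol v2 supplied energies and structures. The zero is the path's first minimum, in gas-phase electronic energy; at the start of the path the molecules form one complex. How high is the step, then? The calculation puts it at a barrier of 6.5 kcal/mol. The blind forecast of 3.0 kcal/mol for the barrier lies 3.5 kcal/mol under the calculated value. The start is one located arrangement of the partners, in one conformer, which need not be the lowest.

Next come the two new bonds to hydrogen. H8-O4 in the transition structure, 1.49 Å, is longer than O1-H11, 1.14 Å. Beside that stand an O1-H11 distance of 0.99 Å at the path's product end and an H8-O4 distance of 1.01 Å at the path's product end. The Wiberg bond orders come from GFN2-xTB. The new pair shows an O1-H11 bond order of 0.53 at the saddle and an H8-O4 bond order of 0.19. The two bonds that break carry an N8-H8 bond order of 0.71 and an N11-H11 bond order of 0.33. The carbon neighbours of the two oxygens have a C2-O1 bond order of 1.11 and an O4-C9 bond order of 1.39.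

And how long are the breaking bonds? For the proton on N8, the structures show N8-H8 of length 1.04 Å at the start of the path and an N8-H8 distance of 1.10 Å at the saddle. The forecast of 1.15 Å for N8-H8 is 0.05 Å longer than the calculated value. For the proton on N11, the optimised structures have an N11-H11 separation of 1.04 Å at the reactant end of the path and an N11-H11 distance of 1.38 Å in the transition structure. The guess of 1.25 Å for N11-H11 is 0.13 Å shorter than the calculated value. The potential mimics ωB97M-V with def2-TZVPD. A correction fitted to DFT on similar steps lowered the energy of the saddle point by three tenths of a kcal/mol. Zero-point energy is not part of the electronic energies, and a hydrogen moves in this step.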